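`COC(=O)[C:7](S(C)(=O)=O)=[N+:9]=[N-:6].FC(F)[C:4]#[CH:1]`

In the diazo compound, C7 carries two groups besides the diazo unit: a methyl ester, bound through its carbonyl carbon, and a methylsulfonyl group, bound through sulfur. Its neighbour N9 bears the formal positive charge, and the terminal nitrogen N6 bears the formal negative charge. In the alkyne, C4 carries a difluoromethyl group, while C1 is the terminal alkyne carbon and carries one hydrogen. The reaction as drawn is `COC(=O)[C:7](S(C)(=O)=O)=[N+:9]=[N-:6].FC(F)[C:4]#[CH:1]>>COC(=O)[C@:7]1(S(C)(=O)=O)[N:9]=[N:6][C:4](C(F)F)=[CH:1]1`.

The step drawn here, read from left to right, is a 1,3-dipolar cycloaddition of a diazo compound to an alkyne.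

Reading the product by its labels, C7 is now bonded to C1 as well as to N9, and N6 is bonded to C4. C7-C1 and N6-C4 are the new bonds. The atoms C7, N9, N6, C4 and C1 are linked in that sequence and back to C7, so a ring closes. Counted in the drawing, the ring of the product has five members. C7 keeps both of its groups and has four neighbours in the product: the ester carbon, sulfur, N9 and C1. C4 keeps the difluoromethyl group, and C1 keeps its hydrogen. C1-C4, a triple bond in the drawn alkyne, is a double bond in the drawn ring, and C7-N9, a double bond in the drawn diazo compound, is a single bond in that ring. The drawing thus joins the carbon bearing the hydrogen to the carbon bearing the ester and sulfonyl groups, and it joins the carbon bearing the difluoromethyl group to nitrogen.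

What the drawing leaves open is the path between these two ends. How many stages does it have? The path has a single stage.

For the path itself, energies are given in electronic energy at B3LYP-D3(BJ)/def2-SVP in the gas phase, unless something else is named, and a barrier is counted from the complex of the two partners. Likewise, the bond orders are of Wiberg's kind, in the IAO basis and the charges are IAO charges.

Attention goes to the two pairs of atoms that are to be joined, C7 with C1 and N6 with C4. 2% into the stretch of the path in which the bonds change, the electronic energy at B3LYP-D3(BJ)/def2-SVP in the gas phase stands at 14.5 kcal/mol above the complex of the two partners; C7-C1 is 2.55 Å long (bond order 0.07), N6-C4 is 2.60 Å long (0.05).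

Where does the transition state lie? The transition state comes at 34% of the stretch of the path in which the bonds change. For this saddle point the calculation finds a 22.3 kcal/mol barrier in electronic energy above the complex of the two partners at B3LYP-D3(BJ)/def2-SVP in the gas phase. Beside it stands a 24.8 kcal/mol barrier in electronic energy above the complex of the two partners at ωB97M-V/def2-TZVP//B3LYP-D3(BJ)/def2-SVP in the gas phase.

How is this transition state to be placed? Judged by how far the bond changes have come, the transition state is early.

Do C7-C1 and N6-C4 change in one sweep, or one after the other? C7-C1 is half changed at 47% of the stretch of the path in which the bonds change, and N6-C4 is half changed at 55% of that stretch.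

The pairs C7, C1 and N6, C4 are the atoms to look at again. 75% into the stretch of the path in which the bonds change, the electronic energy at B3LYP-D3(BJ)/def2-SVP in the gas phase stands at 4.8 kcal/mol below the complex of the two partners; C7-C1 is 1.69 Å long (bond order 0.89), N6-C4 is 1.83 Å long (0.77).

At 75% of that stretch the path is not yet at its end: the energy there lies 35.9 kcal/mol above the minimum at the product end of the path. The calculation gives a -40.7 kcal/mol reaction energy in electronic energy between the minima at the two ends of the path at B3LYP-D3(BJ)/def2-SVP in the gas phase.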